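The 3-chlorophenyl member is drawn as `C[CH2:4][OH:8].FC(F)[C:6](c1cccc(Cl)c1)=[O:5]>>C[CH:4]=[O:8].FC(F)[C@@H:6](c1cccc(Cl)c1)[OH:5]`, and the 2-methoxyphenyl member as `C[CH2:4][OH:8].COc1ccccc1[C:6](C(F)F)=[O:5]>>C[CH:4]=[O:8].COc1ccccc1[C@H:6](C(F)F)[OH:5]`.

As drawn, from left to right, either reaction is an uncatalysed transfer of two hydrogens from an alcohol to a carbonyl group.

Both reactions start from ethanol and a ketone, and the ethanol is identical in the two. In ethanol, C4 carries the methyl group, the hydrogen H4 and the hydroxyl oxygen O8, and O8 carries H8. The ketone has its carbonyl carbon C6 double-bonded to O5, and C6 also holds a difluoromethyl group, present in both members, and an aromatic ring. Two hydrogens change hands. H4 leaves C4 and lands on C6: the H4-C4 bond breaks and the H4-C6 bond forms. H8 leaves O8 and lands on O5: the O8-H8 bond breaks and the H8-O5 bond forms. C4-O8 rises to a double bond, and C6-O5 drops to a single bond.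

The one thing changed is the aromatic group on C6, which is bonded directly to an atom that takes up a new bond. In the 3-chlorophenyl member, the ring bears a chlorine at the meta position, two ring bonds from the carbon attached to C6. In the 2-methoxyphenyl member, it bears a methoxy group at the ortho position, on the ring carbon directly beside the one attached to C6. Neither substituent sits on a reacting atom. In both members the products are acetaldehyde, with C4 now the aldehyde carbon, and a secondary alcohol in which C6 holds the former H4, the hydroxyl oxygen O5, the ring and the difluoromethyl group.

The energies at both levels rest on the geometries optimised at B3LYP-D3(BJ)/def2-SVP; the barriers are given in electronic energy, in the gas phase; gaps of 1.0 kcal/mol or less are left uncalled; both members' barriers are counted from the separated molecules.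

The 3-chlorophenyl member's barrier stands at 24.2 kcal/mol and the 2-methoxyphenyl member's at 23.1 kcal/mol at B3LYP/def2-SVP: the two lie 1.1 kcal/mol apart, and the 2-methoxyphenyl member has the lower barrier.

At B3LYP-D3(BJ)/def2-SVP, the 3-chlorophenyl member has a barrier of 17.7 kcal/mol and the 2-methoxyphenyl member one of 15.9 kcal/mol: the two lie 1.8 kcal/mol apart, and the 2-methoxyphenyl member has the lower barrier.

The change from B3LYP/def2-SVP to B3LYP-D3(BJ)/def2-SVP moves the 3-chlorophenyl member's barrier by -6.5 kcal/mol and the 2-methoxyphenyl member's by -7.2 kcal/mol; the gap, the 2-methoxyphenyl member's barrier less the 3-chlorophenyl member's, goes from -1.1 kcal/mol to -1.8 kcal/mol: a move of 0.7 kcal/mol.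

With 271 pairs of 267 reactions of this class counted, the median size of a barrier's move is 5.4 kcal/mol, that of a gap's move 0.6 kcal/mol; 1.1 kcal/mol or less is the move of eight gaps in ten; of the 164 pairs with a called gap at B3LYP/def2-SVP the order is the same at B3LYP-D3(BJ)/def2-SVP for 131, the other way round for none and too close to call for 33; this pair is one of those counted.

Turning to a further pair of the class, what the gap is at B3LYP/def2-SVP serves as the estimate at B3LYP-D3(BJ)/def2-SVP, and eight of ten stay within 1.1 kcal/mol of that; the barriers themselves move at least twice as far: 5.4 kcal/mol in the median against 0.6 kcal/mol; these numbers are on the change of level alone, not on how true either level is.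

Worked on this pair: a move of 0.7 kcal/mol, within the allowance of 1.1 kcal/mol; the pair's order holds: the 2-methoxyphenyl member has the lower barrier at B3LYP/def2-SVP and at B3LYP-D3(BJ)/def2-SVP.

How often such an estimate holds was counted on some computed cases of the class; for further cases it may hold less often.

B3LYP-D3(BJ)/def2-SVP puts the barriers too low: on the same geometries ωB97M-V/def2-TZVP gives 26.6 kcal/mol for the 3-chlorophenyl member and 24.6 kcal/mol for the 2-methoxyphenyl member.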